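What does it cost to join two carbons of this molecule into a new ring, and what does the step give back? The reaction as drawn: `c1(C)ccc(n1-c1ccc(C(=O)OC)c([c:5]1)OC[CH:3]=[CH2:6])C>>O=C(OC)c1ccc(-n2c(ccc2C)C)[c:5]2c1OC[C@H:3]2[CH2:6]`. Read left to right, the step is a five-membered ring closure by an aryl radical on an allyl group.

What must be read off the drawing? C5 is the ring carbon that carries the unpaired electron. One of its neighbours bears the oxygen that ties on the allyl group, and the other bears the nitrogen of a pyrrole ring with two methyl groups. The ester group sits on the carbon next to the oxygen-bearing one. C3 is the inner carbon of the allyl group and C6 its terminal methylene. One bond forms, C3-C5, and none breaks. C6-C3 turns into a single bond. In the product, C6 is drawn as the radical centre, outside the new ring.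

What has to be known next is the geometry. How far apart do C3 and C5 stand at the saddle point, and has C6-C3 stretched there? The computed structure has a C3-C5 length of 2.37 Å at the saddle point, with C6-C3 measuring 1.34 Å in the transition state. Beside that picture stands the reactant, with C6-C3 of length 1.32 Å at the reactant end. The product side has a C3-C5 length of 1.52 Å in the path's last minimum, with C6-C3 measuring 1.49 Å at the path's product end.

Only now can the energies be asked for. Both geometries and energies stem from a neural network potential, OrbMol v2. Throughout, barriers count from the reactant-side minimum, as gas-phase electronic energy. How high is the climb? The computation yields a barrier of 2.2 kcal/mol. And where does the product lie in energy? This step has a reaction energy of -38.0 kcal/mol, between the minima at either end. The path began from one starting conformer. The potential approximates ωB97M-V/def2-TZVPD.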